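`C[S@:5](=O)[O:4][CH2:2][C:7](c1ccc([N+](=O)[O-])cc1)=[CH2:1]`

Five atoms make up the ring in which the bonds change at the saddle point, S5, O4, C2, C7 and C1, and they are labelled in the reaction `C[S@:5](=O)[O:4][CH2:2][C:7](c1ccc([N+](=O)[O-])cc1)=[CH2:1]>>C[S:5](=O)([CH2:1][C:7](c1ccc([N+](=O)[O-])cc1)=[CH2:2])=[O:4]`. The step drawn here, read from left to right, is a [2,3] rearrangement of an allyl sulfinate to an allyl sulfone. The reactant is the allyl sulfinate. S5 carries a methyl group, a doubly bonded oxygen and the singly bonded O4, and the drawing marks S5 as a stereocentre. O4 is bonded to C2, a methylene carbon, and C2 is joined to C7. C7 bears a benzene ring with a nitro group at the para position, and its double bond runs to C1, the terminal methylene carbon. C2, C7 and C1 are the three carbons of the allyl unit. At one end of that unit, C1-S5 forms, a new bond from sulfur to the terminal methylene carbon. At the other end, C2-O4 breaks. Along the unit, C1-C7 drops to a single bond and C7-C2 rises to a double bond. At sulfur, O4-S5 rises to a double bond. The product, `[CH2:2]=[C:7]([CH2:1][S:5](C)(=O)=[O:4])c1ccc([N+](=O)[O-])cc1`, is the allyl sulfone: S5 now bears two doubly bonded oxygens and C1, it has lost its stereocentre mark, and C2 is the new terminal methylene carbon of the alkene. The class here is one where one molecule passes through the saddle point; the barriers stand above the reactant at its lowest located minimum, and B3LYP-D3(BJ)/def2-SVP, gas phase, supplied energies, geometries and harmonic frequencies. A barrier with zero-point energy is the electronic barrier plus the change in the energy that vibrations retain at absolute zero. This step's barrier goes from 36.1 kcal/mol in electronic energy to 34.8 kcal/mol with zero-point energy: by -1.3 kcal/mol. Among 98 steps of this class the correction runs from -1.5 kcal/mol to -0.9 kcal/mol in four cases of five, with -1.2 kcal/mol as its median; the step told here lies inside that range. With 1.2 kcal/mol taken off, the electronic barrier met the barrier with zero-point energy within 0.3 kcal/mol in at least four of five counted steps; the same serves for a further step of the class. Here: 36.1 kcal/mol less 1.2 kcal/mol leaves 34.9 kcal/mol, against 34.8 kcal/mol computed: 0.1 kcal/mol apart, inside the margin.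

How often such an estimate holds was counted on some computed cases of the class; for further cases it may hold less often.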